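The bonds to be made and broken between the labelled atoms are those of the reaction `CO[C:7](C(=[OH+])[C:8](C)=[CH2:4])=[CH2:6]>>CO[C:7]1=C(O)[C+:8](C)[CH2:4][CH2:6]1`. The step drawn here, read from left to right, is a Nazarov cyclisation. The reactant, `CO[C:7](C(=[OH+])[C:8](C)=[CH2:4])=[CH2:6]`, carries a single positive charge and is built on an open chain of five carbon atoms: C4, C8, an unlabelled central carbon, C7 and C6. The central carbon is doubly bonded to a protonated oxygen, which holds the formal positive charge as drawn. On one side of it stands C8, which bears a methyl group and is doubly bonded to the methylene end C4. On the other side stands C7, which bears a methoxy group and is doubly bonded to the methylene end C6. The two methylene ends are the atoms that have to be joined. C4-C6 forms as the one new bond, and it links the two ends of the chain. No bond breaks outright. C4-C8 drops to a single bond, and C7-C6 drops to a single bond. No hydrogen atom changes its place, and the oxygen at the central carbon bears its hydrogen atom on both sides of the arrow. The product, `CO[C:7]1=C(O)[C+:8](C)[CH2:4][CH2:6]1`, has a new five-membered carbon ring, and its charge is still a single positive charge. C8 now holds the formal positive charge beside its methyl group, the central carbon bears a neutral hydroxyl group and is doubly bonded to C7, and C4 and C6 are methylene groups of the ring. Geometries from B3LYP-D3(BJ)/def2-SVP; on them electronic energies in the gas phase, barriers from the reactant at its lowest located minimum. This step's barrier is 12.9 kcal/mol at B3LYP-D3(BJ)/def2-SVP and 12.2 kcal/mol at B3LYP-D3(BJ)/def2-TZVP: it moves by -0.7 kcal/mol. The 73 steps of its class computed alike show -0.4 kcal/mol in the median for that change, eight of ten between -1.4 kcal/mol and +0.2 kcal/mol: this step lies inside that span. A small median move, -0.4 kcal/mol: what counts on a next step of this class computed alike is the allowance, 1.0 kcal/mol around the barrier at B3LYP-D3(BJ)/def2-SVP with the median added: it held in eight of ten or more of these steps. For this step the sum is 12.5 kcal/mol and the barrier at B3LYP-D3(BJ)/def2-TZVP 12.2 kcal/mol: 0.3 kcal/mol apart, within the allowance; without the median added the miss is 0.7 kcal/mol; this step is itself among the 73 steps counted.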